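`N#C[C@:8]12[CH:1]=[CH:2][C@H:9]([CH2:5][CH2:4]1)[C:6](C(F)(F)F)=[C:11]2[N+](=O)[O-]>>N#C[c:8]1[cH:1][cH:2][cH:9][c:6](C(F)(F)F)[c:11]1[N+](=O)[O-].[CH2:5]=[CH2:4]`

`C[C@:8]12[CH:1]=[CH:2][C@H:9]([CH2:5][CH2:4]1)[C:6](C(F)(F)F)=[C:11]2[N+](=O)[O-]>>C[c:8]1[cH:1][cH:2][cH:9][c:6](C(F)(F)F)[c:11]1[N+](=O)[O-].[CH2:5]=[CH2:4]`

Each of the two reactions drawn here, read from left to right, is a retro-Diels-Alder loss of an alkene from a bicyclooctadiene to an arene.

What stays the same in both reactions is the skeleton and the set of bonds that change. Each reactant has C8 and C9 as its bridgeheads, joined by three bridges: C1 and C2 through one ring double bond, C11 and C6 through another, and C4 and C5 through a saturated two-carbon link. C6 carries a trifluoromethyl group and C11 a nitro group, in the cyano member and in the methyl member alike. C9 carries a hydrogen. In each reaction the bonds C8-C4 and C9-C5 break, and C5-C4 rises to a double bond. The six atoms C8, C1, C2, C9, C6 and C11 stay joined as a ring and make up the arene, where C8-C1, C8-C11, C2-C9 and C9-C6 gain double-bond character. The two members differ in the group on C8: a cyano group in the cyano member, a methyl group in the methyl member. That group sits directly on a reacting atom, the bridgehead at one end of the breaking bond C8-C4, and it stays on C8 through the reaction. C11, with the nitro group, is next to C8; C6, with the trifluoromethyl group, is next to C9. The products are ethene, common to both reactions, and a benzene ring with three neighbouring substituents: the nitro group in the middle, the trifluoromethyl group on one side and the varied group on the other.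

Gaps of 1.0 kcal/mol or less are left uncalled; both members' barriers are counted from the reactant at its lowest located minimum; the numbers compared are electronic energies in the gas phase; no structure is optimised anew for either level: the geometries are those of B3LYP-D3(BJ)/def2-SVP.

At B3LYP/def2-SVP the barrier is 27.6 kcal/mol for the cyano member and 29.8 kcal/mol for the methyl member, a gap of 2.2 kcal/mol with the cyano member as the lower.

The barriers at B3LYP-D3(BJ)/def2-SVP are 26.3 kcal/mol for the cyano member and 28.6 kcal/mol for the methyl member, a gap of 2.3 kcal/mol with the cyano member as the lower.

Going from B3LYP/def2-SVP to B3LYP-D3(BJ)/def2-SVP, the barrier of the cyano member moves by -1.3 kcal/mol, that of the methyl member by -1.2 kcal/mol; the methyl member's barrier less the cyano member's makes a gap of +2.2 kcal/mol before the change and of +2.3 kcal/mol after, a move of 0.1 kcal/mol.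

Among 101 counted pairs that 106 reactions of the class form, a single barrier moves by a median of 1.1 kcal/mol, the gap of a pair by a median of 0.1 kcal/mol, signs left aside; eight of ten gaps stay within 0.2 kcal/mol; counted over the 44 pairs whose gap is called at B3LYP/def2-SVP: the same order at B3LYP-D3(BJ)/def2-SVP in 43, the other order in none, too close to call in 1; the count takes in this pair too.

If a further pair of this class is in question, carry the gap over from B3LYP/def2-SVP to B3LYP-D3(BJ)/def2-SVP unchanged and allow 0.2 kcal/mol, which covers eight cases of ten; against a gap's 0.1 kcal/mol, a barrier's own median move is 1.1 kcal/mol: twice as much or more; these numbers leave aside how near either level comes to the truth.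

For this pair the gap's move is 0.1 kcal/mol: within the 0.2 kcal/mol that covers eight cases of ten; the pair's order holds: the cyano member has the lower barrier at B3LYP/def2-SVP and at B3LYP-D3(BJ)/def2-SVP.

How often such an estimate holds was counted on some computed cases of the class; for further cases it may hold less often.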